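Take the reaction as drawn: `N#Cc1cccc([C@@H:2]2[CH2:3][C:8](=O)[CH2:6]2)c1>>N#Cc1cccc([CH:2]=[CH2:6])c1.O=[C:8]=[CH2:3]`. What sits on the atoms that react? C2 carries one hydrogen and a benzene ring, and that ring bears a cyano group in the meta position. C8 is the carbonyl carbon, with its oxygen. C3 and C6 are methylene groups, and each links C2 to C8. The ring as drawn has four carbons. Which bonds have to change? C3-C2 breaks and C6-C8 breaks. C3-C8 rises to a double bond, and C2-C6 rises to a double bond, which leaves the benzene ring attached at C2.

As drawn, from left to right, this step is a [2+2] cycloreversion of a cyclobutanone to a ketene and an alkene.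

The saddle point and the minima on both sides were optimised at B3LYP-D3(BJ)/def2-SVP, and each of the other levels is a single point on those geometries. How high is the barrier for this step? And how far does that number differ from one level to another? Unless something else is named, an energy here is an electronic energy at B3LYP-D3(BJ)/def2-SVP in the gas phase, and a barrier is counted from the reactant at its lowest located minimum.

Take the shifts first. Begin with the level that changes the basis set alone: set against B3LYP-D3(BJ)/def2-SVP, B3LYP-D3(BJ)/6-31G(d)//B3LYP-D3(BJ)/def2-SVP moves the barrier, counted from the reactant at its lowest located minimum, by 0.0 kcal/mol, which counts as about the same, both in electronic energy in the gas phase. Now change the functional and keep that basis set: set against B3LYP-D3(BJ)/def2-SVP, M06-2X/6-31G(d)//B3LYP-D3(BJ)/def2-SVP raises the barrier, counted from the reactant at its lowest located minimum, by 9.5 kcal/mol, both in electronic energy in the gas phase. Keep that functional and change the basis set again: set against B3LYP-D3(BJ)/def2-SVP, M06-2X/def2-TZVP//B3LYP-D3(BJ)/def2-SVP raises the barrier, counted from the reactant at its lowest located minimum, by 5.8 kcal/mol, both in electronic energy in the gas phase. Next comes another functional on that basis set: set against B3LYP-D3(BJ)/def2-SVP, ωB97M-V/def2-TZVP//B3LYP-D3(BJ)/def2-SVP raises the barrier, counted from the reactant at its lowest located minimum, by 8.8 kcal/mol, both in electronic energy in the gas phase. And the remaining level: set against B3LYP-D3(BJ)/def2-SVP, ωB97X-D/def2-TZVP//B3LYP-D3(BJ)/def2-SVP raises the barrier, counted from the reactant at its lowest located minimum, by 8.5 kcal/mol, both in electronic energy in the gas phase.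

So what are the barriers themselves? On the geometries optimised at B3LYP-D3(BJ)/def2-SVP, the saddle point's and those of the minima on both sides, the barrier in electronic energy above the reactant at its lowest located minimum in the gas phase comes to 40.8 kcal/mol at B3LYP-D3(BJ)/def2-SVP, 40.8 kcal/mol at B3LYP-D3(BJ)/6-31G(d), 50.2 kcal/mol at M06-2X/6-31G(d), 46.5 kcal/mol at M06-2X/def2-TZVP, 49.6 kcal/mol at ωB97M-V/def2-TZVP and 49.3 kcal/mol at ωB97X-D/def2-TZVP.

Now the two sides of the reaction: how far apart do they lie? The calculation gives a 23.6 kcal/mol reaction energy in electronic energy between the separate, relaxed molecules of the two sides at B3LYP-D3(BJ)/def2-SVP in the gas phase. Beside it stands a 25.5 kcal/mol reaction energy in electronic energy between the separate, relaxed molecules of the two sides at B3LYP-D3(BJ)/6-31G(d)//B3LYP-D3(BJ)/def2-SVP in the gas phase. Then you have a 28.7 kcal/mol reaction energy in electronic energy between the separate, relaxed molecules of the two sides at M06-2X/6-31G(d)//B3LYP-D3(BJ)/def2-SVP in the gas phase. Next comes a 21.7 kcal/mol reaction energy in electronic energy between the separate, relaxed molecules of the two sides at M06-2X/def2-TZVP//B3LYP-D3(BJ)/def2-SVP in the gas phase. You also get a 24.4 kcal/mol reaction energy in electronic energy between the separate, relaxed molecules of the two sides at ωB97M-V/def2-TZVP//B3LYP-D3(BJ)/def2-SVP in the gas phase. The set closes with a 24.9 kcal/mol reaction energy in electronic energy between the separate, relaxed molecules of the two sides at ωB97X-D/def2-TZVP//B3LYP-D3(BJ)/def2-SVP in the gas phase.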